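`C/[C:9](O)=[C:8](\N)[O:4][CH:5]=O`

Ring first: at the saddle point the reacting atoms C9, C8, O4 and C5 make up a ring of four atoms. The step as drawn: `C/[C:9](O)=[C:8](\N)[O:4][CH:5]=O>>C[C:9](O)([CH:5]=O)[C:8](N)=[O:4]`. A carbon-carbon bond forms, a carbon-oxygen bond breaks, a carbon-oxygen single bond becomes a double bond and a carbon-carbon double bond becomes a single bond: this pattern the step shares with the other members of its class, steps that start from one molecule, all from a public data set, all recomputed at one level. The class takes in which changing bonds share an atom and leaves out all else in a structure; in size the members go up to 10 non-hydrogen atoms. The reactant, `C/[C:9](O)=[C:8](\N)[O:4][CH:5]=O`, is a formate ester of an enol. Its carbon-carbon double bond joins C9 and C8. C9 carries a methyl group and a hydroxyl group. C8 carries an amino group and O4. O4 links C8 to C5, and C5 is a formyl carbon with one hydrogen and its own doubly bonded oxygen. Now the labelled changes. C9-C5 forms. C5-O4 breaks. C8-O4 rises to a double bond. C8-C9 drops to a single bond. Each of C9, C8, O4 and C5 stands in two of these four bonds. The product, `C[C:9](O)([CH:5]=O)[C:8](N)=[O:4]`, has its new carbon-carbon bond at C9, which now bears four single bonds: to the methyl group, the hydroxyl group, C5 and C8. C5 is now an aldehyde carbon. C8 now bears O4 as a carbonyl oxygen beside the amino group, giving a primary amide. Both barriers count from the minimum at the reactant end of the path, at B3LYP-D3(BJ)/def2-SVP in the gas phase, with geometries and harmonic frequencies of that level; in this class one molecule passes through the saddle point. Vibrations keep half a quantum each even at absolute zero: the zero-point energy; its change on the way to the saddle point goes into the barrier. In electronic energy the barrier is 38.4 kcal/mol, with zero-point energy 36.7 kcal/mol: this step's correction comes to -1.7 kcal/mol. In the 79 steps counted for this class the median correction is -2.3 kcal/mol, four in five from -3.1 kcal/mol to -1.4 kcal/mol; this step's correction lies inside that range. With only the electronic barrier of a further step in hand: take off 2.3 kcal/mol, keep 0.9 kcal/mol as margin; at least four of five counted steps lay inside. Tried on this step: 38.4 kcal/mol with 2.3 kcal/mol taken off comes to 36.1 kcal/mol; the calculation gives 36.7 kcal/mol: 0.6 kcal/mol off, inside the margin.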